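When a silyl group moves around a five-membered carbon ring that bears one methoxymethyl substituent, does the lower barrier belong to the shift onto the substituted ring carbon or to the shift onto the unsubstituted one?

The starting structure is `COC[C:1]1=[CH:3][CH:5]=[CH:4][C@H:2]1[SiH3:7]`. Its ring holds five carbon atoms. C2 is the one saturated ring carbon, and it carries a hydrogen and the silyl group through Si7-C2. Its two ring neighbours are C1, which bears the methoxymethyl group, and C4, which bears a hydrogen. The double bonds of the ring are C1-C3 and C5-C4, linked by the single bond C3-C5. Si7-C2 breaks on each of the two paths, and the fork lies in where the silyl group lands.

Path 2 takes it to the substituted neighbour: `COC[C:1]1=[CH:3][CH:5]=[CH:4][C@H:2]1[SiH3:7]>>COC[C@:1]1([SiH3:7])[CH:3]=[CH:5][CH:4]=[CH:2]1`. Here Si7-C1 forms. C1 ends up saturated, with the silyl group and the methoxymethyl group on the one carbon and with no hydrogen. In the drawn product C2-C4 rises to a double bond, as does C3-C5. C1-C3 drops to a single bond, as does C5-C4.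

Path 1 takes it to the other neighbour: `COC[C:1]1=[CH:3][CH:5]=[CH:4][C@H:2]1[SiH3:7]>>COC[C:1]1=[CH:2][C@H:4]([SiH3:7])[CH:5]=[CH:3]1`. Here Si7-C4 forms. C4 ends up saturated and keeps its hydrogen, while C1 stays unsaturated and holds on to its substituent. In this drawn product C2-C1 rises to a double bond, as does C5-C3. C4-C5 drops to a single bond, as does C3-C1. Both drawn products keep the ring of five carbon atoms, and no bond of the methoxymethyl group forms or breaks in either drawing.

What stays open is plain enough. How far has the new silicon-carbon bond come at each transition state? How high is each barrier, counted from the shared reactant? And what sets the two transition states apart?

To describe the bond changes, note that bond orders are Wiberg bond orders in the IAO basis, at B3LYP-D3(BJ)/def2-SVP. Toward C1, Si7-C1 has made 47% of its change in bond order at the transition state of path 2, and at the transition state of path 2, Si7-C2 and Si7-C1 are about equally far along. Toward C4, Si7-C4 has made 52% of its change in bond order at the transition state of path 1. Placed along the two paths, the transition state is central in both paths.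

The heights come next, and both paths start from `COCC1=CC=C[C@H]1[SiH3]`. Throughout, energies are given in electronic energy at ωB97M-V/def2-TZVP//B3LYP-D3(BJ)/def2-SVP in the gas phase and a barrier is counted from the reactant at its lowest located minimum, unless something else is named. For the two saddle points, the calculation finds that from path 1 to path 2 the barrier in electronic energy above the reactant at its lowest located minimum at ωB97M-V/def2-TZVP//B3LYP-D3(BJ)/def2-SVP in the gas phase goes down by 1.4 kcal/mol, from 13.5 kcal/mol to 12.1 kcal/mol. On these figures, path 2 is favoured over path 1, of the paths computed.

Do the two transition states differ in how the bonds are changing? In the computed structures, the two paths are about the same in the mean share of their change in bond order that the two forming and breaking bonds have made, the share of its change in bond order that Si7-C2 has made and the synchronicity, all at the transition state.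

The two products do differ in what the drawing already shows: the silyl group stands on C1 beside the methoxymethyl group in one, and on C4 beside a hydrogen in the other. How do these two end points compare in energy? Between start and finish, the reaction energy in electronic energy between the reactant and the product, each at its lowest located minimum at ωB97M-V/def2-TZVP//B3LYP-D3(BJ)/def2-SVP in the gas phase on path 1, 0.2 kcal/mol, is lower than that on path 2, 2.1 kcal/mol.

What do the barriers come to with the method that supplied the geometries? There, the barrier in electronic energy above the reactant at its lowest located minimum at B3LYP-D3(BJ)/def2-SVP in the gas phase on path 1, 15.7 kcal/mol, is higher than that on path 2, 13.9 kcal/mol.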